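Question: how does the reaction `c1ccc([CH:5]=[N+:6]=[N-:7])cc1.C[C:1]#[C:2]C(F)F>>C[C:1]1=[C:2](C(F)F)[C@H:5](c2ccccc2)[N:6]=[N:7]1` run along its path, and how high is its barrier?

Answer: two bonds have to be made, C5-C2 and N7-C1, and no bond has to break entirely. In the diazo compound `[N-:7]=[N+:6]=[CH:5]c1ccccc1`, C5 carries the phenyl ring and one hydrogen and is joined to the central nitrogen N6, which is joined in turn to the terminal nitrogen N7. N6 bears the formal positive charge and N7 the formal negative one. In the alkyne `C[C:1]#[C:2]C(F)F`, C1 carries the methyl group, C2 carries the difluoromethyl group, and a triple bond joins the two. C5 has to reach C2 and N7 has to reach C1, so the chain of C5, N6 and N7 closes onto the two alkyne carbons. The product `C[C:1]1=[C:2](C(F)F)[C@H:5](c2ccccc2)[N:6]=[N:7]1` holds a ring of five atoms: C1, C2, C5, N6 and N7. As drawn, C5-N6 drops to a single bond, and C2-C1 drops to a double bond within the ring. C5 becomes a stereocentre, with its hydrogen, the phenyl ring, N6 and C2 around it.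

The step drawn here, read from left to right, is a 1,3-dipolar cycloaddition of a diazo compound to an alkyne.

What stays open concerns the path itself: the place of the transition state, the state of the forming bonds there, and the height of the climb. What follows is electronic energy at B3LYP-D3(BJ)/def2-SVP in the gas phase wherever nothing else is named, with each barrier counted from the complex of the two partners. For the bonds, the bond orders are of Wiberg's kind, in the IAO basis.

The pairs of atoms to watch are C5 with C2 and N7 with C1. 3% into the stretch of the path in which the bonds change, the electronic energy at B3LYP-D3(BJ)/def2-SVP in the gas phase stands at 11.0 kcal/mol above the complex of the two partners; C5-C2 is 2.59 Å long (bond order 0.06), N7-C1 is 2.62 Å long (0.06).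

Where on the path does the transition state lie? The transition state lies at 34% of the stretch of the path in which the bonds change.

How far have the two forming bonds come at that point? The two forming bonds have made 26% of their change in bond order at the transition state, on average: by that measure (under 40% early, over 60% late) it is early; where it lies on the way, in per cent of the stretch, is another measure.

How high does the transition state stand? The climb comes out as a barrier of 17.5 kcal/mol in electronic energy above the complex of the two partners at B3LYP-D3(BJ)/def2-SVP in the gas phase. Beside it stands a barrier of 19.3 kcal/mol in electronic energy above the complex of the two partners at ωB97M-V/def2-TZVP//B3LYP-D3(BJ)/def2-SVP in the gas phase. The path has a single stage.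

Now take the pairs C5 with C2 and N7 with C1 once more, on the product side of the barrier. 99% into the stretch of the path in which the bonds change, the electronic energy at B3LYP-D3(BJ)/def2-SVP in the gas phase stands at 31.1 kcal/mol below the complex of the two partners; C5-C2 is 1.57 Å long (bond order 0.95), N7-C1 is 1.53 Å long (0.99). At 99% of that stretch the path is not yet at its end: the energy there lies 12.3 kcal/mol above the minimum at the product end of the path. The calculation finds a reaction energy of -43.4 kcal/mol in electronic energy between the minima at the two ends of the path at B3LYP-D3(BJ)/def2-SVP in the gas phase.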